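In `n1cn[c:4]([C:3](F)(F)[F:5])[c:8]([cH:1]1)-[c:2]1[n:6]c2cc(c(F)cc2[n:7]1C1CC1)F`, compound P, a six-membered pyrimidine ring is joined by the single bond C8-C2 to the five-membered ring of a benzimidazole. Next to the axis of compound P, C4 bears a trifluoromethyl group, C1 bears a hydrogen, N7 bears a branched alkyl carbon and N6 is bare. The branched carbon on N7 belongs to a three-membered ring, and the fused benzene ring carries a fluorine atom on each of its outer carbons. Both geometries and energies were taken from OrbMol v2, a neural network potential.

Next, `[n:10]1[c:11](-[c:15]2[cH:9]ccc[c:12]2[Cl:13])[n:14](c2nc(nc(N3CCN(CC3)C)c12)C)C(C)(CO)C`, compound Q, joins a benzene ring by the single bond C15-C11 to the five-membered ring of a purine skeleton, where C11 sits between the nitrogens N10 and N14. Next to the axis of compound Q, C12 bears a chlorine, C9 bears a hydrogen, N14 bears a branched alkyl carbon and N10 is bare. The carbon on N14 carries two methyl groups and a hydroxymethyl arm, and the six-membered ring of the purine bears a methyl group and a piperazine ring attached through nitrogen, with a methyl group on its far nitrogen.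

Last comes `n1c[cH:23][n:17](-[c:21]2[n:20]c(N3CCC(C)CC3)nc(C)[c:16]2[N+:19](=O)[O-])[c:22]1[CH3:18]`, compound R, where a five-membered imidazole ring is joined through its nitrogen N17 to C21 of a six-membered pyrimidine ring, a carbon-nitrogen link in place of the carbon-carbon links of the other cases. Around N17-C21 of compound R, C23 bears a hydrogen, C22 bears a methyl group, N20 is bare and C16 bears a nitro group. That pyrimidine also carries a methyl group on the carbon beside C16 and a piperidine ring attached through nitrogen, with a methyl group on the carbon across that ring.

In each the step is a biaryl-type turn through the plane. How do the barriers of these three turns rank? Each path can be read first as geometry, atom by atom, with the pairing of neighbours at the top of the path.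

At the transition state C4 of compound P faces N6 and C1 faces N7. At the saddle point, where C4 of compound P meets N6, F5···N6 is down to 2.68 Å. In the first minimum the angle between the two ring planes of compound P is about 60°, at the transition state 10°, in the second minimum about 85°. A turn about C4-C3 of compound P comes with the motion.

The purine offers a single atom at that ring edge, a chlorine in place of a fluorinated carbon. At the transition state C12 of compound Q faces N10 and C9 faces N14. Where C12 of compound Q passes N10, Cl13···N10 closes to 2.81 Å at the saddle point. At the saddle point the angle between the two ring planes of compound Q comes to 3°; it is about 85° in the first minimum and about 85° in the second minimum.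

The imidazole case brings a methyl group and a nitro group into the same picture, on opposite sides of the link. At the saddle point C22 of compound R faces N20 and C23 faces C16. Where C22 of compound R passes N20, H18···N20 closes to 2.59 Å in the transition structure. The twist about N17-C21 of compound R is about 40° in the first minimum, 2° in the transition structure and about 40° in the second minimum. A turn about C16-N19 of compound R comes with the motion.

The potential imitates ωB97M-V with def2-TZVPD. With the geometries in hand, the energies of the three paths can be set side by side. The measure is gas-phase electronic energy, from the starting minimum. The passage about C8-C2 carries a 9.3 kcal/mol barrier for compound P. The passage about C15-C11 carries a 16.3 kcal/mol barrier for compound Q, and that about N17-C21 carries a 4.2 kcal/mol barrier for compound R. Each barrier comes from one starting conformer only. End minus start of compound P comes to 0.5 kcal/mol, and the two count as level. A single transition state was located per molecule, and others may exist. The end minus the start of compound Q comes to 0.6 kcal/mol, and the two count as level; end minus start of compound R is 0.1 kcal/mol, too little to call one the lower. The molecules differ in more than the groups next to the axis. The answer to the opening question can now be stated across all three. Ranked by rising barrier: compound R, compound P, compound Q.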